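How high is the barrier for this little step on cobalt? Drawing first: `[CoH:5]<-1(<-[CH:4](=[CH2:1]1)[C@]1(COC(=O)[C@]21C(C=C([C@@H](CC)C)O2)=O)C)(<-[P:2](c1ccccc1)(C)C)(<-[C-]#[O+])<-[C-]#[O+]>>[Co:5](<-[C-]#[O+])(<-[P:2](C)(C)c1ccccc1)(<-[C-]#[O+])[CH2:1][CH2:4][C@@]1(C)COC([C@@]21OC(=CC2=O)[C@H](C)CC)=O`

The step is a hydride shift from cobalt to the inner carbon of a bound alkene.

Start at the metal. In the starting complex Co5 carries dimethylphenylphosphine and two carbon monoxide ligands. Co5 also bears H5 and the alkene C4-C1, held side-on. C1 is the terminal methylene carbon. C4 carries a ring carbon with a methyl group, and that ring is a five-membered lactone, joined at a spiro centre to a five-membered furanone with a sec-butyl group. After the step, the drawing has Co5 on C1 alone.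

Which atoms move? C4-H5 forms, and Co5-H5 and Co5-C4 pass into an agostic contact.

Now the things the drawing leaves open. How does the alkene sit against the hydride at the start? The alkene starts lined up with the bond from Co5 to H5. Where does the phosphorus go? At the start P2 stands opposite H5 on Co5, and at the end it stands beside H5. What becomes of H5 at the end? At the end H5 and C4 are held by Co5 in an agostic contact, which the drawing leaves out. Which spin state applies? The complex was computed as a singlet at all three points. How many ligand arrangements went in? One arrangement of the ligands was computed. Did any other site get a look? No other reactive group of the molecule was examined.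

OrbMol v2 (a neural network potential) yielded the energies and coordinates; OrbMol v2 aims to copy ωB97M-V/def2-TZVPD, and a small network trained at that level on similar steps corrected both geometries and energies.

On to the shape, starting with the moving hydrogen. At the saddle point Co5-H5 comes to 1.49 Å; it is 1.47 Å before the step and 1.76 Å after the step. C4-H5 passes from 1.68 Å in the transition structure to 1.17 Å after the step. Co5-C4 goes from 2.21 Å through 2.14 Å at the saddle point to 2.22 Å. Next, the alkene carbons. At the transition state C4-C1 is 1.40 Å; it is 1.36 Å before the step and 1.50 Å after the step. Co5-C1 is 2.08 Å in the transition structure and 1.95 Å after the step. At the heart of the shift, two angles complete the picture. At the transition state the angle C1-Co5-H5 comes to 90°, and at the saddle point the angle Co5-H5-C4 comes to 84°.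

Time for the energies.

The measure is gas-phase electronic energy, from the starting form.

The step has a 2.2 kcal/mol barrier.

One initial conformer stands behind the barrier.

The end lies 7.4 kcal/mol below the start, and the end form faces a return barrier of 9.6 kcal/mol. Two cautions for my notes. One barrier of the step, forward or back, lies near the method's error. Electronic energies hold no zero-point energy, and a hydrogen moves in this step.

The calculation did not choose which carbon ends on cobalt; the drawing set it.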